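The question is how the bonds of `COC/[CH:1]=[CH:2]/[CH2:7][O:5][C:3](N(C)C)=[S:6]>>COC[C@@H:1]([CH:2]=[CH2:7])[S:6][C:3](N(C)C)=[O:5]` change along the path from the reactant end to the product end.

C7 is a methylene carbon that carries O5 and is joined to C2. C2 is double-bonded to C1, and C1 carries the methoxymethyl group. O5 is joined to C3, which carries the dimethylamino group and is double-bonded to S6. In the structure drawn on the right, C1 still carries the methoxymethyl group and now also carries S6, while C7 has become a methylene end on a double bond to C2. As drawn, from left to right, this step is a [3,3] rearrangement of an O-allylic thiono compound to the S-allylic thiolo compound, drawn as one step.

S6, C3, O5, C7, C2 and C1 form a chain, and the new bond S6-C1 joins its two ends. O5-C7 breaks. C3-O5 rises to a double bond and C7-C2 rises to a double bond, while S6-C3 drops to a single bond and C2-C1 drops to a single bond. The drawing names these bonds and leaves open where the transition state lies and how the changes are ordered.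

Energies and bond orders now come in. Here the level is B3LYP-D3(BJ)/def2-SVP in the gas phase, energies are told in electronic energy and a barrier is measured from the minimum at the reactant end of the path, save where something else is named. By bond order is meant the Wiberg bond order in the IAO basis, by charge the IAO charge. The two bonds to read on the climb are S6-C1 and O5-C7. At 24% of the stretch of the path in which the bonds change, the electronic energy at B3LYP-D3(BJ)/def2-SVP in the gas phase is 21.3 kcal/mol above the minimum at the reactant end of the path, with S6-C1 at 2.70 Å (bond order 0.16), O5-C7 at 1.79 Å (0.58).

Where does the transition state lie? The transition state comes at 37% of the stretch of the path in which the bonds change. Which of S6-C1 and O5-C7 has come further by that point? At the transition state, O5-C7 is further along than S6-C1. How far have the two bonds changed there? At the transition state the two forming and breaking bonds stand, on average, at 45% of their change in bond order; under 40% counts as early and over 60% as late, so it is central; the per cent of the stretch measures something else, the place on the way. How high is this saddle point? The climb to it amounts to a barrier of 23.3 kcal/mol at B3LYP-D3(BJ)/def2-SVP in the gas phase, in electronic energy, above the minimum at the reactant end of the path. A second level gives a barrier of 29.4 kcal/mol at ωB97M-V/def2-TZVP//B3LYP-D3(BJ)/def2-SVP in the gas phase, in electronic energy, above the minimum at the reactant end of the path.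

Do S6-C1 and O5-C7 change together or one after the other? Along the path S6-C1 lags behind O5-C7. At which points of the stretch is each of them half changed? O5-C7 is half changed at 32% of the stretch of the path in which the bonds change, and S6-C1 is half changed at 51% of that stretch. The path runs in one stage.

The bonds to look at again are S6-C1 and O5-C7. At 100% of the stretch of the path in which the bonds change, the electronic energy at B3LYP-D3(BJ)/def2-SVP in the gas phase is 6.5 kcal/mol above the minimum at the reactant end of the path, with S6-C1 at 2.00 Å (bond order 0.87), O5-C7 at 2.56 Å (0.02). From the point at 100% of that stretch the energy has 15.8 kcal/mol yet to fall to the minimum at the product end of the path. The step has a -9.3 kcal/mol reaction energy at B3LYP-D3(BJ)/def2-SVP in the gas phase, in electronic energy, between the minima at the two ends of the path.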